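`C[Si](C)(C)[C:10](=[O:4])[CH:9]=[C:8]=[O:7].C[CH:1]=[O:2]>>C[Si](C)(C)[C:10]1=[CH:9][C:8](=[O:7])[O:2][C@H:1](C)[O:4]1`

`N#CC[C:10](=[O:4])[CH:9]=[C:8]=[O:7].C[CH:1]=[O:2]>>C[C@H:1]1[O:4][C:10](CC#N)=[CH:9][C:8](=[O:7])[O:2]1`

One class holds both reactions shown: taken from left to right as drawn, either one is a [4+2] cycloaddition of an alpha-oxoketene with a carbonyl compound to a 1,3-dioxin-4-one.

The single change between the two structures is the group on C10: the trimethylsilyl member carries a trimethylsilyl group there, bound through silicon, and the cyanomethyl member carries a cyanomethyl group, bound through its methylene carbon. The left-hand side of each reaction holds two separate molecules: an alpha-oxoketene, in which C10 bears the oxygen O4 and is joined through C9 to the ketene carbon C8, and acetaldehyde, whose carbonyl group consists of C1 and O2. The right-hand side of each reaction holds one molecule, built around a six-membered ring. Two bonds form in both members, O4-C1 and C8-O2, and they link the two molecules of the left-hand side at both ends. O4-C10, C9-C8 and C1-O2 each drop to a single bond, and C10-C9 rises to a double bond. No bond is gone entirely. The changed group stands directly on C10 on both sides, an atom whose bonds change, and in each product C10 is the ring carbon between O4 and C9. In the cyanomethyl member the cyano group stands on the methylene carbon, next to C10.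

Reaction energies are ranked with their signs, the more negative being the lower, and not ranked at 1.0 kcal/mol or less apart; the same structures, those optimised in the gas phase, are used in both media; what is compared throughout is the electronic reaction energy at B3LYP-D3(BJ)/def2-SVP; either member's reaction energy is a difference between the separate, relaxed molecules of the two sides: right-hand side less left-hand side.

Taken in the gas phase, the reaction energy is -37.6 kcal/mol in the trimethylsilyl member's case and -31.9 kcal/mol in the cyanomethyl member's; the difference comes to 5.7 kcal/mol, and the lower value belongs to the trimethylsilyl member.

In a conductor-like polarizable continuum model of acetonitrile the reaction energy of the trimethylsilyl member is -35.9 kcal/mol and that of the cyanomethyl member -31.3 kcal/mol; the trimethylsilyl member's reaction energy is the lower of the two, by 4.6 kcal/mol.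

The difference, the cyanomethyl member's reaction energy less the trimethylsilyl member's, is what a formal exchange would cost or give: the cyanomethyl member's reaction forwards together with the trimethylsilyl member's backwards.

As the medium changes, the trimethylsilyl member's reaction energy shifts by +1.7 kcal/mol, the cyanomethyl member's by +0.6 kcal/mol; the difference was +5.7 kcal/mol and becomes +4.6 kcal/mol: a change of 1.1 kcal/mol.

For 824 pairs from 468 reactions of the class, one reaction energy shifts by 1.7 kcal/mol and a pair's difference by 0.5 kcal/mol (median sizes); in eight pairs out of ten the difference changes by 1.1 kcal/mol at most; a lower member can be named in the gas phase in 551 pairs: in the conductor-like model of acetonitrile the same member is lower in 502, the other in 1, and the call is too close in 48; this pair is part of that count.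

Given a further pair from this class, the difference in the gas phase is kept as the estimate in the conductor-like model of acetonitrile, with 1.1 kcal/mol either way covering eight cases out of ten; of the 551 ranked pairs the ranking survives in 502; one reaction energy alone shifts by 1.7 kcal/mol in the median, at least double the 0.5 kcal/mol of a difference; what is measured is the change of medium, not the error of the continuum model.

Held against that rule, this pair's difference changes by 1.1 kcal/mol, within the rule's 1.1 kcal/mol; and the trimethylsilyl member keeps the lower reaction energy from the gas phase to the conductor-like model of acetonitrile.

How often such an estimate holds was counted on some computed cases of the class; for further cases it may hold less often.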